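`[NH:2]=[NH+:5][NH-:7].COC(=O)[CH:9]=[CH2:3]`

Start with what sits on the reacting atoms. On one side you have a chain of three nitrogens, each carrying one hydrogen: N2 stands at one end and is joined by a double bond to N5 in the middle, which bears a positive formal charge, and N7 stands at the other end, joined to N5 by a single bond and bearing a negative formal charge. On the other side you have an alkene with two different ends: C3 is a methylene end, and C9 carries the ester group, a methyl ester whose carbonyl carbon is bonded straight to C9. Here is the reaction as drawn: `[NH:2]=[NH+:5][NH-:7].COC(=O)[CH:9]=[CH2:3]>>COC(=O)[C@@H:9]1[NH:7][NH:5][NH:2][CH2:3]1`. What do you see change between left and right? Each end of the chain is now bonded to a carbon of the alkene: N2 to C3 and N7 to C9, so the ester group stands next to N7 in the product. Count round the ring with me: C9, N7, N5, N2, C3, and back to C9. That makes a five-membered ring, every ring bond drawn single, with a hydrogen on each nitrogen and the ester group on C9, a stereocentre as drawn. What became of the formal charges? They are gone: the product is neutral at every atom. And the saddle point, what is its shape? There the reacting atoms form a ring of five atoms; the approach is exo, and the ester's carbonyl group is s-cis to the C3-C9 double bond. So how high is the pass between the two molecules and the ring?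

Energies are electronic, at B3LYP-D3(BJ)/def2-SVP; the barrier is counted from the complex of the two partners; each number in a solvent rests on single points at the gas-phase geometries and is set against the gas phase; 0.5 kcal/mol or less counts as about the same. The calculation finds a barrier of 15.0 kcal/mol in the gas phase for this step. The conductor-like model leaves the barrier unchanged to the tenth of a kcal/mol in acetonitrile and leaves it unchanged to the tenth of a kcal/mol in toluene: both count as about the same as in the gas phase. SMD lowers the barrier by 1.1 kcal/mol in acetonitrile and lowers it by 1.0 kcal/mol in toluene. Between the conductor-like model and SMD the barrier differs most for acetonitrile: by 1.1 kcal/mol, SMD's being the lower. The charges are IAO charges. The labelled atoms are the chain nitrogens N2, N5 and N7 and the alkene carbons C3 and C9: at them N2-C3 and N7-C9 form, N2-N5 and C3-C9 each drop to a single bond, and N5-N7 stands single as drawn on both sides. At the transition state the labelled atoms bear 0.30 e less charge, signs aside, than at the reactant end of the path. Of every 100 steps computed alike whose labelled atoms bear over 0.10 e less charge, signs aside, at the transition state, acetonitrile in the conductor-like model lowers the barrier in 31, leaves it about the same in 36 and raises it in 33: this step is one of the 36 with about the same barrier; in SMD acetonitrile lowers this step's barrier.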